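`[O:5]=[CH:9][CH2:6][SiH3:8]`

The aldehyde carbon C9 carries the oxygen O5 and stands next to the methylene carbon C6, and C6 carries the silyl group through Si8. The step as drawn is `[O:5]=[CH:9][CH2:6][SiH3:8]>>[O:5]([CH:9]=[CH2:6])[SiH3:8]`. As drawn, from left to right, this step is a 1,3-shift of a silyl group from carbon to oxygen. The Si8-O5 bond forms and the Si8-C6 bond breaks. In the same step the C9-O5 bond drops to a single bond and the C6-C9 bond rises to a double bond.

The forecaster reasoned that silicon could widen its coordination and bind C6 and O5 in one saddle point. It also expected the carbonyl pi bond to be largely broken before the silicon-oxygen bond was fully made. The small cyclic saddle point and the unfinished carbon-carbon pi bond should still cost energy, so the forecaster expected a climb that silicon could ease but not remove. For the overall change, the forecaster argued that a silicon-oxygen bond was stronger than a silicon-carbon bond. It reasoned that this gain would outweigh the cost of trading a carbon-oxygen double bond and a carbon-carbon single bond for a carbon-carbon double bond and a carbon-oxygen single bond. Conjugation of the oxygen lone pair with the new double bond should help further, so the forecaster expected the product to lie below the reactant.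

From here on, the level is ωB97M-V/def2-TZVP//B3LYP-D3(BJ)/def2-SVP in the gas phase and the energies are given in electronic energy, unless something else is named; a barrier is counted from the reactant at its lowest located minimum. Reaching the saddle point takes a 29.6 kcal/mol barrier in electronic energy above the reactant at its lowest located minimum at ωB97M-V/def2-TZVP//B3LYP-D3(BJ)/def2-SVP in the gas phase. The blind forecast of 36.0 kcal/mol for the barrier in electronic energy above the reactant at its lowest located minimum at ωB97M-V/def2-TZVP//B3LYP-D3(BJ)/def2-SVP in the gas phase came out 6.4 kcal/mol too high.

That is the bare electronic figure. With zero-point energy included there is a 29.3 kcal/mol barrier in electronic energy with zero-point energy above the reactant at its lowest located minimum at ωB97M-V/def2-TZVP//B3LYP-D3(BJ)/def2-SVP in the gas phase. The enthalpy of activation is the heat content of the saddle point minus that of the reactant, with zero-point and thermal motion counted in both. For enthalpy the calculation has a 28.7 kcal/mol barrier in enthalpy above the reactant at its lowest located minimum at ωB97M-V/def2-TZVP//B3LYP-D3(BJ)/def2-SVP in the gas phase. Turning to free energy, the step carries a 30.4 kcal/mol barrier in free energy (harmonic, 1 atm) above the reactant at its lowest located minimum at ωB97M-V/def2-TZVP//B3LYP-D3(BJ)/def2-SVP in the gas phase. Changing the standard state brings a 30.4 kcal/mol barrier in free energy (harmonic, 1 M) above the reactant at its lowest located minimum at ωB97M-V/def2-TZVP//B3LYP-D3(BJ)/def2-SVP in the gas phase. Another treatment of the low modes brings a 30.2 kcal/mol barrier in free energy (low modes after Grimme, 1 atm) above the reactant at its lowest located minimum at ωB97M-V/def2-TZVP//B3LYP-D3(BJ)/def2-SVP in the gas phase, and with the standard state changed as well there is a 30.2 kcal/mol barrier in free energy (low modes after Grimme, 1 M) above the reactant at its lowest located minimum at ωB97M-V/def2-TZVP//B3LYP-D3(BJ)/def2-SVP in the gas phase.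

Other levels come next, on the same geometries. The barrier in electronic energy above the reactant at its lowest located minimum in the gas phase, always with the saddle point and the minima on both sides as optimised at B3LYP-D3(BJ)/def2-SVP, comes to 33.2 kcal/mol at B3LYP-D3(BJ)/def2-SVP, 32.8 kcal/mol at B3LYP/6-31G(d), 31.7 kcal/mol at B3LYP-D3(BJ)/def2-TZVP, 30.0 kcal/mol at PBE0-D3(BJ)/def2-TZVP and 29.6 kcal/mol at ωB97M-V/def2-TZVP. Taking the shifts in turn, set against B3LYP-D3(BJ)/def2-SVP, B3LYP/6-31G(d)//B3LYP-D3(BJ)/def2-SVP moves the barrier, counted from the reactant at its lowest located minimum, by 0.4 kcal/mol, which counts as about the same, both in electronic energy in the gas phase. Staying with the same functional, set against B3LYP-D3(BJ)/def2-SVP, B3LYP-D3(BJ)/def2-TZVP//B3LYP-D3(BJ)/def2-SVP lowers the barrier, counted from the reactant at its lowest located minimum, by 1.5 kcal/mol, both in electronic energy in the gas phase. Changing the functional as well, set against B3LYP-D3(BJ)/def2-SVP, PBE0-D3(BJ)/def2-TZVP//B3LYP-D3(BJ)/def2-SVP lowers the barrier, counted from the reactant at its lowest located minimum, by 3.2 kcal/mol, both in electronic energy in the gas phase.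

That leaves where the step leads. The path ends with a reaction energy in electronic energy between the minima at the two ends of the path at ωB97M-V/def2-TZVP//B3LYP-D3(BJ)/def2-SVP in the gas phase that comes to -10.5 kcal/mol. The geometry's own level has a reaction energy in electronic energy between the minima at the two ends of the path at B3LYP-D3(BJ)/def2-SVP in the gas phase that comes to -7.5 kcal/mol. The free molecules show a reaction energy in electronic energy between the separate, relaxed molecules of the two sides at ωB97M-V/def2-TZVP//B3LYP-D3(BJ)/def2-SVP in the gas phase that comes to -9.8 kcal/mol. The blind forecast of -17.0 kcal/mol for the reaction energy in electronic energy between the separate, relaxed molecules of the two sides at ωB97M-V/def2-TZVP//B3LYP-D3(BJ)/def2-SVP in the gas phase came out 7.2 kcal/mol too low.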